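At the reactant end of the path every bond stands as drawn: `c1n[cH:8][n:2][n:4][cH:3]1.COc1cccc(C[C:5]#[CH:7])c1>>COc1cccc(C[c:5]2[cH:3]cn[cH:8][cH:7]2)c1.[N:4]#[N:2]`. The left partner is a six-membered ring with three nitrogen atoms. In its labelled form C3 is bonded to N4, N4 to N2 and N2 to C8, and this chain links the two ring carbons that react. The right partner carries a carbon-carbon triple bond between C5 and C7. C7 bears a hydrogen, and C5 is tied through a methylene group to a benzene ring with a methoxy group.

Two bonds must form, C3-C5 and C8-C7, and two must break, C3-N4 and N2-C8. C5 and C7 stay joined and become neighbours in a new ring, where C5 keeps its methylene link. N2 and N4 also stay joined and leave as dinitrogen, `N#N`. What remains is `COc1cccc(Cc2ccncc2)c1`, whose new ring is six-membered with one nitrogen atom. As drawn, from left to right, this step is a Diels-Alder reaction of a triazine or pyridazine with an alkyne in which dinitrogen leaves in the same kinetic step. From the saddle point the path followed at this level leads down to the aromatic ring and dinitrogen; at the bicyclic adduct's geometry, far below the saddle point, it crosses a nearly flat shelf, falling only a little, without stopping at a minimum: on this path cycloaddition and loss of dinitrogen are one step.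

In what follows, the level is B3LYP-D3(BJ)/def2-SVP in the gas phase, the energies are given in electronic energy and a barrier is counted from the complex of the two partners, unless something else is named. Throughout, by bond order is meant the Wiberg bond order in the IAO basis, by charge the IAO charge.

Where on the way does the transition state lie? 12% of the stretch of the path in which the bonds change lies before the transition state. The calculation finds a barrier that comes to 26.5 kcal/mol in electronic energy above the complex of the two partners at B3LYP-D3(BJ)/def2-SVP in the gas phase. Beside it stands a barrier that comes to 28.4 kcal/mol in electronic energy above the complex of the two partners at ωB97M-V/def2-TZVP//B3LYP-D3(BJ)/def2-SVP in the gas phase.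

How far have C3-C5, C8-C7, C3-N4 and N2-C8 come at the saddle point? At the transition state the four forming and breaking bonds stand, on average, at 20% of their change in bond order; under 40% counts as early and over 60% as late, so it is early; the per cent of the stretch measures something else, the place on the way. At the transition state, N2-C8 and C3-N4 are about equally far along.

Do the four bonds change together or one after the other? Along the path C8-C7 and C3-C5 change together, and along the path C3-N4 and N2-C8 change together. Along the path C3-C5 changes before C3-N4, and along the path N2-C8 lags behind C8-C7. On the stretch itself, C3-C5 is half changed at 23% of the stretch of the path in which the bonds change, and C8-C7 is half changed at 20% of that stretch. On the side of the ring bonds that break, C3-N4 is half changed at 76% of that stretch, and N2-C8 is half changed at 76% of that stretch. The path runs in two stages through a single transition state, with no minimum between them.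

Now look at C3 and C8, the ring carbons that take on C5 and C7, and at the four bonds around them. 25% of the way along the stretch of the path in which the bonds change, the electronic energy at B3LYP-D3(BJ)/def2-SVP in the gas phase lies 1.8 kcal/mol above the complex of the two partners; C3-C5 measures 1.84 Å (bond order 0.77), C8-C7 measures 1.72 Å (0.85), C3-N4 measures 1.45 Å (1.03), N2-C8 measures 1.47 Å (0.99).

What is left of C3-N4 and N2-C8 toward the close of the stretch? 99% of the way along that stretch, the energy lies at -62.3 kcal/mol; C3-C5 measures 1.41 Å (bond order 1.32), C8-C7 measures 1.41 Å (1.34), C3-N4 measures 2.31 Å (0.09), N2-C8 measures 2.31 Å (0.09). The path goes on beyond the point at 99% of that stretch: the energy there is still 30.7 kcal/mol above the minimum at the product end of the path. The calculation closes with a -93.0 kcal/mol reaction energy in electronic energy between the minima at the two ends of the path at B3LYP-D3(BJ)/def2-SVP in the gas phase.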